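`C=C[N:4]=[N+:2]=[N-:8].CS(=O)(=O)[C:9](C)=[CH2:3]`

The ring in which the bonds change has five atoms, N4, N2, N8, C3 and C9, and the reaction as drawn shows them: `C=C[N:4]=[N+:2]=[N-:8].CS(=O)(=O)[C:9](C)=[CH2:3]>>C=C[N:4]1[N:2]=[N:8][CH2:3][C@@:9]1(C)S(C)(=O)=O`. As drawn, from left to right, this step is a 1,3-dipolar cycloaddition of an azide to an alkene. N4 carries the vinyl group, C9 carries a methyl group and the methylsulfonyl group, and C3 is the methylene end. Two bonds form, N4-C9 and N8-C3. N4-N2 drops to a single bond, and C9-C3 drops to a single bond.

What has to be known before anyone quotes a barrier for this ring closure? Which energy is meant, and from which zero is it counted? Those terms come before any number. The setting, unless another is named: electronic energy, ωB97M-V/def2-TZVP//B3LYP-D3(BJ)/def2-SVP, the gas phase, with a barrier measured from the separated molecules.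

On those terms, the calculation finds a barrier that comes to 17.4 kcal/mol above the separated molecules, in electronic energy at ωB97M-V/def2-TZVP//B3LYP-D3(BJ)/def2-SVP in the gas phase. Is a bare electronic energy enough? Zero-point energy is the vibrational energy that a molecule keeps even in its lowest state. With that term in the count, the saddle point has a barrier that comes to 18.5 kcal/mol above the separated molecules, in electronic energy with zero-point energy at ωB97M-V/def2-TZVP//B3LYP-D3(BJ)/def2-SVP in the gas phase. What does enthalpy say? Its answer is a barrier that comes to 17.9 kcal/mol above the separated molecules, in enthalpy at ωB97M-V/def2-TZVP//B3LYP-D3(BJ)/def2-SVP in the gas phase.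

A careful reader then asks for free energy, which comes out as a barrier that comes to 31.7 kcal/mol above the separated molecules, in free energy (harmonic, 1 atm) at ωB97M-V/def2-TZVP//B3LYP-D3(BJ)/def2-SVP in the gas phase. How much hangs on the treatment of the low modes? The Grimme treatment gives a barrier that comes to 32.1 kcal/mol above the separated molecules, in free energy (low modes after Grimme, 1 atm) at ωB97M-V/def2-TZVP//B3LYP-D3(BJ)/def2-SVP in the gas phase. And the standard state? The harmonic treatment now gives a barrier that comes to 29.8 kcal/mol above the separated molecules, in free energy (harmonic, 1 M) at ωB97M-V/def2-TZVP//B3LYP-D3(BJ)/def2-SVP in the gas phase. The Grimme treatment of the low modes gives a barrier that comes to 30.3 kcal/mol above the separated molecules, in free energy (low modes after Grimme, 1 M) at ωB97M-V/def2-TZVP//B3LYP-D3(BJ)/def2-SVP in the gas phase.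

Must the count start from separated molecules at all? The two partners also form a complex, and that minimum is a zero of its own. From there, the electronic energy of the saddle point gives a barrier that comes to 21.6 kcal/mol above the complex of the two partners, in electronic energy at ωB97M-V/def2-TZVP//B3LYP-D3(BJ)/def2-SVP in the gas phase. The free energy gives a barrier that comes to 25.0 kcal/mol above the complex of the two partners, in free energy (harmonic, 1 M) at ωB97M-V/def2-TZVP//B3LYP-D3(BJ)/def2-SVP in the gas phase. How far apart do the two zeros lie? Counted from the complex of the two partners the barrier in electronic energy at B3LYP-D3(BJ)/def2-SVP in the gas phase is 7.7 kcal/mol higher than counted from the separated molecules. One caution: in a basis of this size each partner borrows the other's basis functions once the two are close, which lowers the complex and the transition state by a few kcal/mol against the separated molecules (basis-set superposition).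

Where does the step lead? The ring closure has a reaction energy of -20.8 kcal/mol between the minima at the two ends of the path, in electronic energy at B3LYP-D3(BJ)/def2-SVP in the gas phase. It also has a reaction energy of -24.2 kcal/mol between the minima at the two ends of the path, in electronic energy at ωB97M-V/def2-TZVP//B3LYP-D3(BJ)/def2-SVP in the gas phase.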